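`C[C:6](O)([C:7]#[N:1])[NH2:3]`

Start with the drawings. C6 carries a methyl group, the amino nitrogen N3, the nitrile carbon C7 and a fourth group: hydroxy in `C[C:6]([NH2:3])(O)[C:7]#[N:1]`, amino in `C[C:6](N)([NH2:3])[C:7]#[N:1]`. C7 is triple-bonded to N1. Labelled, the hydroxy member runs `C[C:6](O)([C:7]#[N:1])[NH2:3]>>C[C:6]1(O)[N:1]=[C:7]1[NH2:3]`. The amino member is drawn the same way, `C[C:6](N)([C:7]#[N:1])[NH2:3]>>C[C:6]1(N)[N:1]=[C:7]1[NH2:3]`. So N3 moves from C6 to C7: C6-N3 breaks, N3-C7 forms and C6-N1 forms, which closes a three-membered ring of C6, N1 and C7 in the product. The varied group sits directly on C6, an atom of both C6-N3 and C6-N1. The group itself forms and breaks no bond.

The forecaster pictured C6 with a deficit of electron density at the transition state. A neighbouring lone pair should feed that deficit. The forecaster thought nitrogen would be the stronger donor, with a lone pair higher in energy than that of oxygen. The forecaster expected the hydroxy group to withdraw density from C6 as well. The forecaster concluded that the amino member would have the lower barrier. It also guessed a size for the gap between the two members.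

Now the energies. Barriers are counted from the minimum at the reactant end of the path; unless something else is named they are given in electronic energy, in the gas phase, at ωB97M-V/def2-TZVP//B3LYP-D3(BJ)/def2-SVP. The blind forecast that the amino member would have the lower barrier holds: the barrier in electronic energy above the minimum at the reactant end of the path at ωB97M-V/def2-TZVP//B3LYP-D3(BJ)/def2-SVP in the gas phase for the hydroxy member, 75.2 kcal/mol, is higher than that for the amino member, 66.6 kcal/mol. The barrier in electronic energy above the minimum at the reactant end of the path at ωB97M-V/def2-TZVP//B3LYP-D3(BJ)/def2-SVP in the gas phase of the hydroxy member lies 8.6 kcal/mol above that of the amino member. For the size of that gap, the blind forecast of 3.0 kcal/mol for the gap by which the amino member would lie below the other, both barriers taken in electronic energy above the minimum at the reactant end of the path at ωB97M-V/def2-TZVP//B3LYP-D3(BJ)/def2-SVP in the gas phase, came out 5.6 kcal/mol too small.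

Next the transition states, where the reacting atoms form a ring of four atoms in both members. Bond orders are Wiberg bond orders in the IAO basis, at B3LYP-D3(BJ)/def2-SVP. C6 holds the varied group. The new bond at that atom is C6-N1.

Take this bond at the saddle point: C6-N1 at the transition state of the amino member, 2.55 Å, is longer than that bond at the transition state of the hydroxy member, 2.51 Å. Then N3-C7, the new bond to the nitrile carbon: N3-C7 at the transition state of the amino member, 1.62 Å, is longer than that bond at the transition state of the hydroxy member, 1.58 Å. The bond that breaks is C6-N3. The two members are about the same in the C6-N3 distance, the share of its change in bond order that N3-C7 has made, the share of its change in bond order that C6-N1 has made and the share of its change in bond order that C6-N3 has made, all at the transition state.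

Within the hydroxy member, at the transition state of the hydroxy member, N3-C7 is further along than C6-N1, and at the transition state of the hydroxy member, C6-N3 is further along than C6-N1. Within the amino member, N3-C7 is further along than C6-N1 at the transition state of the amino member, and at the transition state of the amino member, C6-N1 is less advanced than C6-N3. As for the place on the path, the transition state is central in both members.

At the product end of the step, the reaction energy in electronic energy between the minima at the two ends of the path at ωB97M-V/def2-TZVP//B3LYP-D3(BJ)/def2-SVP in the gas phase for the amino member, 23.3 kcal/mol, and that for the hydroxy member, 22.6 kcal/mol, are about the same.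

For comparison, the hydroxy member shows a barrier of 71.6 kcal/mol in electronic energy above the minimum at the reactant end of the path at B3LYP-D3(BJ)/def2-SVP in the gas phase for the hydroxy member. The amino member shows a barrier of 63.1 kcal/mol in electronic energy above the minimum at the reactant end of the path at B3LYP-D3(BJ)/def2-SVP in the gas phase for the amino member.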